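`COC(=O)c1ccc(/[N:3]=[CH:7]/[CH:1]=[CH:4]\[CH3:5])cc1`

I start at the nitrogen. N3 carries the aryl ring, and that ring holds the ester group para to N3. N3 is double-bonded to C7, C7 is joined to C1, C1 is double-bonded to C4, and C4 carries the methyl carbon C5. C7, C1 and C4 each bear one hydrogen. C5 bears three, and H5 is one of them. I write the step down: `COC(=O)c1ccc(/[N:3]=[CH:7]/[CH:1]=[CH:4]\[CH3:5])cc1>>COC(=O)c1ccc([NH:3]/[CH:7]=[CH:1]\[CH:4]=[CH2:5])cc1`.

I read the drawing across the arrow. H5 leaves C5 for N3, so H5-C5 breaks and H5-N3 forms. C5-C4 rises to a double bond and C1-C7 rises to a double bond. C4-C1 drops to a single bond and C7-N3 drops to a single bond.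

As drawn, from left to right, this step is a [1,5] sigmatropic shift of hydrogen from a methyl group, cis to the imine carbon and facing the lone pair of nitrogen, to the nitrogen of a 1-azadiene, giving a dienamine.

How high is the climb? The forecaster reasoned that a shift along an all-carbon chain would have a high barrier. It reasoned that a nitrogen end would take up the hydrogen more readily. It argued that the ester-bearing ring would polarise the imine further. It expected a barrier under that of the all-carbon case.

Where does the step end? The forecaster judged that trading the carbon-nitrogen double bond and a carbon-hydrogen bond for a carbon-carbon double bond and a nitrogen-hydrogen bond would favour the imine. It reasoned that the new diene and the spread of the lone pair into the ring would close part of that gap. It expected the dienamine to lie slightly above the imine.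

I fix my terms now: here the level is ωB97M-V/def2-TZVP//B3LYP-D3(BJ)/def2-SVP in the gas phase, energies are told in electronic energy and a barrier is measured from the reactant at its lowest located minimum, save where something else is named.

I take the bare saddle point. The calculation finds a 30.5 kcal/mol barrier at ωB97M-V/def2-TZVP//B3LYP-D3(BJ)/def2-SVP in the gas phase, in electronic energy, above the reactant at its lowest located minimum. The blind forecast of 33.0 kcal/mol for the barrier in electronic energy above the reactant at its lowest located minimum at ωB97M-V/def2-TZVP//B3LYP-D3(BJ)/def2-SVP in the gas phase turned out 2.5 kcal/mol too high.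

Next I correct the bare number. Zero-point energy is the vibrational energy that a molecule keeps even in its lowest state. With that term in, I get a 27.8 kcal/mol barrier at ωB97M-V/def2-TZVP//B3LYP-D3(BJ)/def2-SVP in the gas phase, in electronic energy with zero-point energy, above the reactant at its lowest located minimum. Enthalpy brings a 27.1 kcal/mol barrier at ωB97M-V/def2-TZVP//B3LYP-D3(BJ)/def2-SVP in the gas phase, in enthalpy, above the reactant at its lowest located minimum. Free energy stands at a 28.9 kcal/mol barrier at ωB97M-V/def2-TZVP//B3LYP-D3(BJ)/def2-SVP in the gas phase, in free energy (harmonic, 1 atm), above the reactant at its lowest located minimum. The Grimme treatment of low modes gives a 28.7 kcal/mol barrier at ωB97M-V/def2-TZVP//B3LYP-D3(BJ)/def2-SVP in the gas phase, in free energy (low modes after Grimme, 1 atm), above the reactant at its lowest located minimum. The other standard state gives a 28.9 kcal/mol barrier at ωB97M-V/def2-TZVP//B3LYP-D3(BJ)/def2-SVP in the gas phase, in free energy (harmonic, 1 M), above the reactant at its lowest located minimum and a 28.7 kcal/mol barrier at ωB97M-V/def2-TZVP//B3LYP-D3(BJ)/def2-SVP in the gas phase, in free energy (low modes after Grimme, 1 M), above the reactant at its lowest located minimum.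

Now the zero of the count. The path has a reactant minimum of its own, and I count from it once. In electronic energy, that start yields a 28.7 kcal/mol barrier at ωB97M-V/def2-TZVP//B3LYP-D3(BJ)/def2-SVP in the gas phase, in electronic energy, above the minimum at the reactant end of the path.

Last, the destination. The two species show a 1.8 kcal/mol reaction energy at ωB97M-V/def2-TZVP//B3LYP-D3(BJ)/def2-SVP in the gas phase, in electronic energy, between the reactant and the product, each at its lowest located minimum. The blind forecast of 3.0 kcal/mol for the reaction energy in electronic energy between the reactant and the product, each at its lowest located minimum at ωB97M-V/def2-TZVP//B3LYP-D3(BJ)/def2-SVP in the gas phase turned out 1.2 kcal/mol too high, which counts as a hit. The path ends show a 0.8 kcal/mol reaction energy at ωB97M-V/def2-TZVP//B3LYP-D3(BJ)/def2-SVP in the gas phase, in electronic energy, between the minima at the two ends of the path. The geometry method shows a -0.8 kcal/mol reaction energy at B3LYP-D3(BJ)/def2-SVP in the gas phase, in electronic energy, between the minima at the two ends of the path.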